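Every bond survives the step in the molecules taken up here, and each drawing at the end repeats the drawing at the start. The step, each time, is the passage of two linked aromatic rings through a common plane. What changes from case to case is the pair of rings that meet at the axis, and the atoms flanking it. A neural network potential named OrbMol v2 produced both energies and geometries.

The first case is `[c:1]1([c:2](Cl)cc(c(OC)[cH:8]1)Cl)-[c:6]1[n:4]c(nc2[nH]c(C)c([c:3]12)[Cl:5])C`, compound P. A benzene ring with a methoxy group and chlorine substituents is joined through C1 to C6 of a pyrimidine ring, and that pyrimidine shares an edge with a pyrrole ring; each of these fused rings carries a methyl group, and C6-C1 is the axis. Of the four atoms beside the axis of compound P, C3 belongs to a fused ring, N4 is bare, C2 bears a chlorine and C8 bears a hydrogen.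

The second case is `C(C)CCN(CC)c1nc(C)[n:16][c:13]2[n:9](-[c:11]3[c:15]([O:14]C)cc(OC)c[c:10]3Cl)[n:12]nc12`, compound Q. Its benzene ring is attached through C11 to N9 of a triazole ring, which shares an edge with a pyrimidine ring bearing a methyl group and a butylethylamino group; the axis is N9-C11. Around N9-C11 of compound Q, C10 bears a chlorine, C15 bears a methoxy group, C13 belongs to a fused ring and N12 is bare.

The third case is `[n:17]12[c:19]([n:21]nc1Nc1c(cc3cc(ccc3n1)C)C=[N:24]2)-[c:22]1[cH:23]ccc[c:20]1Cl`, compound R. A chlorophenyl ring is attached through C22 to C19 of a triazole ring, which shares an edge with a seven-membered ring, and that ring in turn shares an edge with a methylquinoline; the axis is C19-C22. Around C19-C22 of compound R, C20 bears a chlorine, C23 bears a hydrogen, N17 belongs to a fused ring and N21 is bare. These molecules differ in more than the groups beside the axis.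

How do the barriers rank across these molecules?

Each rotation can be followed through its passing geometry. At the transition state C3 of compound P faces C8 and N4 faces C2. The angle between the two ring planes of compound P reads 2° at the transition state, against about 65° at the start and about 70° at the end. At the transition state, where C3 of compound P meets C8, Cl5···H8 is down to 2.24 Å. At the transition state C13 of compound Q faces C15 and N12 faces C10. The twist about N9-C11 of compound Q reads 0° in the transition state, against about 80° at the start and about 80° at the end. Where C13 of compound Q passes C15, the nearest approach is N16···O14 at 2.52 Å. At the saddle point N17 of compound R faces C23 and N21 faces C20. The twist about C19-C22 of compound R reads 2° at the transition state, against about 60° at the start and about 65° at the end. On the edge where N17 of compound R faces C23, the closest contact at the transition state is N24···H23 at 2.13 Å.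

Barriers start from the first minimum, as gas-phase electronic energy. The computation yields a barrier of 7.6 kcal/mol for compound R and a barrier of 13.9 kcal/mol for compound P, and it gives a climb of 23.0 kcal/mol to the saddle point for compound Q. Each barrier comes from one starting conformer only. The end minus the start of compound P comes to 0.0 kcal/mol, and the two count as level. The potential was trained to match ωB97M-V with def2-TZVPD. The end of compound Q lies at 0.1 kcal/mol against the start, which counts as level. A single saddle point was computed in each molecule, and more may exist. End minus start of compound R is 0.8 kcal/mol, too little to call one the lower. The barriers rise in the order compound R, compound P, compound Q.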